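`C[C:8]#[N+:7][S-:3].COC[C:1](c1ncco1)=[O:9]>>COC[C@:1]1(c2ncco2)[S:3][N:7]=[C:8](C)[O:9]1`

`N#CC[C:8]#[N+:7][S-:3].COC[C:1](c1ncco1)=[O:9]>>COC[C@:1]1(c2ncco2)[S:3][N:7]=[C:8](CC#N)[O:9]1`

Taken from left to right as drawn, each of the two reactions is a 1,3-dipolar cycloaddition of a nitrile sulfide to a carbonyl group.

Both reactions start from the same ketone, `COC[C:1](=[O:9])c1ncco1`, whose carbonyl carbon C1 carries a methoxymethyl group and an oxazole ring, with O9 as the carbonyl oxygen. Its partner on the left-hand side is a nitrile sulfide, the atoms C8, N7 and S3 in a row, with a formal plus charge on N7 and a formal minus charge on S3: `C[C:8]#[N+:7][S-:3]` in the methyl member, `N#CC[C:8]#[N+:7][S-:3]` in the cyanomethyl member. The right-hand side of each reaction is a single molecule with a new five-membered ring and no formal charges: `COC[C@@:1]1(c2ncco2)[O:9][C:8](C)=[N:7][S:3]1` in the methyl member, `COC[C@@:1]1(c2ncco2)[O:9][C:8](CC#N)=[N:7][S:3]1` in the cyanomethyl member. The ring runs from C1 to S3, on to N7, on to C8, on to O9 and back to C1. In both members, C8-O9 forms and S3-C1 forms. The triple bond C8-N7 drops to a double bond, and the double bond O9-C1 drops to a single bond. The one group that is changed stands on C8: a methyl group in the methyl member, a cyanomethyl group in the cyanomethyl member. On the left-hand side it sits on the nitrile carbon, on the right-hand side on the ring carbon, and on both sides that is directly on an atom whose bonds change. Within the cyanomethyl group, a methylene carbon joins C8 to the cyano group.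

Reaction energies are ranked with their signs, the more negative being the lower, and not ranked at 1.0 kcal/mol or less apart; what is compared throughout is the electronic reaction energy in the gas phase; the same structures, those optimised at B3LYP-D3(BJ)/def2-SVP, are used at both levels; one definition serves both members: right-hand side less left-hand side, taken between the separate, relaxed molecules of the two sides.

At B3LYP-D3(BJ)/def2-SVP, -31.8 kcal/mol is computed as the reaction energy of the methyl member, -37.9 kcal/mol as that of the cyanomethyl member; the difference comes to 6.1 kcal/mol, and the lower value belongs to the cyanomethyl member.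

The methyl member has a reaction energy of -39.1 kcal/mol at ωB97M-V/def2-TZVP, the cyanomethyl member one of -45.9 kcal/mol: a difference of 6.8 kcal/mol, and the cyanomethyl member lies lower.

The difference, the cyanomethyl member's reaction energy less the methyl member's, is itself a reaction energy: that of a formal exchange, the cyanomethyl member's reaction run forwards and the methyl member's run backwards.

Putting ωB97M-V/def2-TZVP in place of B3LYP-D3(BJ)/def2-SVP shifts the methyl member's reaction energy by -7.3 kcal/mol and the cyanomethyl member's by -8.0 kcal/mol; the difference between the two changes by 0.7 kcal/mol, from -6.1 kcal/mol to -6.8 kcal/mol.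

For this class the count runs over 38 pairs, which draw on 36 reactions: this change of level shifts a reaction energy by 7.8 kcal/mol and the difference within a pair by 1.0 kcal/mol, median sizes; in eight pairs out of ten the difference changes by at most 1.9 kcal/mol; a lower member is named at B3LYP-D3(BJ)/def2-SVP in 31 pairs; at ωB97M-V/def2-TZVP that member stays lower in 29, gives way in none, and the call is too close in 2; the pairs counted for the class include this pair.

In the case of one more pair from this class, take the difference as it stands at B3LYP-D3(BJ)/def2-SVP and use that value at ωB97M-V/def2-TZVP: eight pairs out of ten stay within 1.9 kcal/mol; the lower member stays the lower in 29 of 31 pairs that can be ranked; for a single reaction energy the median shift is 7.8 kcal/mol: at least twice a difference's 1.0 kcal/mol; the accuracy of either level is not what these counts test.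

Carried over unchanged, this pair's difference would be off by 0.7 kcal/mol, within the 1.9 kcal/mol allowed; the cyanomethyl member stays the lower member, at B3LYP-D3(BJ)/def2-SVP and at ωB97M-V/def2-TZVP.

How often such an estimate holds was counted on some computed cases of the class; for further cases it may hold less often.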